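`c1coc(/[CH:7]=[CH:2]/[CH:6]=[CH2:9])c1.N#C/[CH:4]=[CH:8]/Cl`

On seeing the two structures, the forecaster thought of a cycloaddition in which a four-carbon diene unit closes a cyclohexene ring with an alkene. The forecaster reasoned that the furyl ring on C7 should raise the donor character of the diene. It reasoned that this should make C9, the terminus remote from the furyl ring, the most nucleophilic site. C7 was thought to be encumbered and less available electronically. The forecaster argued that the cyano group on C4 should make C8, the carbon beta to it, the electrophilic end of the alkene. From this pairing one would expect C9-C8 to be the short contact at the saddle point and C7-C4 the long one. The forecaster assumed that bringing two separate molecules together would carry an entropic cost, and it reasoned that the free-energy barrier should be that of a moderately activated diene meeting a nitrile-activated alkene. The forecaster judged that the transition state should be early, since it pictured both new bonds as still long and the diene as only partially pyramidalized.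

As drawn, partner A is `[CH2:9]=[CH:6]/[CH:2]=[CH:7]/c1ccco1`, which bears C2, C6, C7 and C9, and partner B is `N#C/[CH:4]=[CH:8]/Cl`, which bears C4 and C8. The whole change reads `c1coc(/[CH:7]=[CH:2]/[CH:6]=[CH2:9])c1.N#C/[CH:4]=[CH:8]/Cl>>N#C[C@@H:4]1[C@H:7](c2ccco2)[CH:2]=[CH:6][CH2:9][C@H:8]1Cl`. C9-C8 forms and C7-C4 forms, and the six reacting atoms make up a ring at the endo transition state.

The geometry comes before any energy. At the unsubstituted end of the diene, the optimised saddle point has C9-C8 measuring 2.07 Å at the transition state. On this contact, the forecast of 2.12 Å for C9-C8 is 0.05 Å longer than the calculated value and counts as a hit. At the furyl-bearing end the same structure shows C7-C4 measuring 2.51 Å. The forecast of 2.52 Å for C7-C4 is 0.01 Å longer than the calculated value and counts as a hit. In the ring that results, the calculation finds C9-C8 measuring 1.53 Å at the product end of the path and C7-C4 measuring 1.56 Å.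

How far has each bond come by then? For the electronic quantities, the charges are IAO charges and the bond orders are of Wiberg's kind, in the IAO basis, at B3LYP-D3(BJ)/def2-SVP. By this count C9-C8 has made 46% of its change in bond order at the transition state, while C7-C4 has made 23% of its change in bond order. For the pair, the two forming bonds have made 34% of their change in bond order on average. Regarding the position of the saddle point along the path, the blind forecast that the transition state would be early holds: this is an early transition state. The course itself is simple: the path runs in one stage, and along the path C7-C4 lags behind C9-C8. The flow of electrons between the molecules is also on hand: partner A has given up 0.18 e of charge at the transition state. Among the frontier orbitals, the gap from the HOMO of partner A to the LUMO of partner B at B3LYP-D3(BJ)/def2-SVP, 3.5 eV, is smaller than the gap from the HOMO of partner B to the LUMO of partner A at B3LYP-D3(BJ)/def2-SVP, 6.1 eV.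

The energies remain. As a convention, what follows is free energy (low modes after Grimme, 1 M) at B3LYP-D3(BJ)/def2-TZVP on geometries from B3LYP-D3(BJ)/def2-SVP in the gas phase wherever nothing else is named, with each barrier counted from the separated molecules. Across the ring closure the computed balance is a reaction energy in free energy (low modes after Grimme, 1 M) between the separate, relaxed molecules of the two sides at B3LYP-D3(BJ)/def2-TZVP//B3LYP-D3(BJ)/def2-SVP in the gas phase that comes to -14.2 kcal/mol. A continuum of acetonitrile was tried as well: going from the gas phase to the SMD (solvation model based on density) continuum model of acetonitrile at B3LYP-D3(BJ)/def2-SVP, in electronic energy, moves the barrier, counted from the separated molecules, by 0.2 kcal/mol, which counts as about the same. The climb to the saddle point comes out as a 29.5 kcal/mol barrier in free energy (low modes after Grimme, 1 M) above the separated molecules at B3LYP-D3(BJ)/def2-TZVP//B3LYP-D3(BJ)/def2-SVP in the gas phase. For this height, the blind forecast of 25.0 kcal/mol for the barrier in free energy (low modes after Grimme, 1 M) above the separated molecules at B3LYP-D3(BJ)/def2-TZVP//B3LYP-D3(BJ)/def2-SVP in the gas phase lies 4.5 kcal/mol under the calculated value. For steps of this kind the more reliable ωB97M-V/def2-TZVP puts the reaction energy about 10 kcal/mol lower than B3LYP-D3(BJ)/def2-TZVP does, which would make it about -24 kcal/mol in free energy for this step.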